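Look at the two molecules as drawn, `COC(=O)O[c:8]1nc[cH:1][n:2][n:6]1` and `c1coc([C:7]#[CH:4])c1`. What sits on the atoms that react? In the triazine the ring has six members, three of them nitrogen. C8 carries the oxygen of a methyl carbonate group and has N6 as a ring neighbour. N6 is bonded to N2, and N2 is bonded to C1, which carries a hydrogen. In the alkyne, C7 and C4 are the two ends of the triple bond. C7 carries the furan ring, and C4 carries a hydrogen.

Now put the two sides of the step next to each other: `COC(=O)O[c:8]1nc[cH:1][n:2][n:6]1.c1coc([C:7]#[CH:4])c1>>COC(=O)O[c:8]1nc[cH:1][c:7](-c2ccco2)[cH:4]1.[N:2]#[N:6]`. Read it across, atom by atom. C8-C4 and C1-C7 form. C8-N6 and N2-C1 break. N2 and N6 leave as dinitrogen. The new six-membered ring holds one nitrogen, and the methyl carbonate group is still in place on it. As drawn, from left to right, this step is a Diels-Alder reaction of a triazine or pyridazine with an alkyne in which dinitrogen leaves in the same kinetic step. From the saddle point the path followed at this level leads down to the aromatic ring and dinitrogen and passes the bicyclic adduct's geometry without stopping at a minimum.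

So how high is the saddle point, and how far does that number differ from one level to another? What does the dispersion term do to it? And what happens to the reaction energy? You need the set-up before any of these can be answered. The saddle point and the minima on both sides were optimised at B3LYP-D3(BJ)/def2-SVP, and each other level is a single point on those geometries. For what comes next, here the level is B3LYP-D3(BJ)/def2-SVP in the gas phase, energies are told in electronic energy and a barrier is measured from the separated molecules, save where something else is named.

Take the shifts before the barriers themselves. What does the dispersion term do? At B3LYP-D3(BJ)/def2-SVP, in electronic energy, the D3(BJ) dispersion term lowers the barrier, counted from the separated molecules, by 9.1 kcal/mol. And the four other single points, one by one? Next, going from B3LYP-D3(BJ)/def2-SVP to M06-2X/6-311+G(d,p)//B3LYP-D3(BJ)/def2-SVP, in electronic energy in the gas phase, raises the barrier, counted from the separated molecules, by 2.6 kcal/mol. Then, going from B3LYP-D3(BJ)/def2-SVP to PBE0-D3(BJ)/def2-SVP//B3LYP-D3(BJ)/def2-SVP, in electronic energy in the gas phase, lowers the barrier, counted from the separated molecules, by 3.0 kcal/mol. Now, going from B3LYP-D3(BJ)/def2-SVP to ωB97M-V/def2-TZVP//B3LYP-D3(BJ)/def2-SVP, in electronic energy in the gas phase, raises the barrier, counted from the separated molecules, by 4.2 kcal/mol. Finally, going from B3LYP-D3(BJ)/def2-SVP to ωB97X-D/def2-TZVP//B3LYP-D3(BJ)/def2-SVP, in electronic energy in the gas phase, raises the barrier, counted from the separated molecules, by 7.6 kcal/mol.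

Where does that leave the barriers themselves? In the same order of levels, on the geometries optimised at B3LYP-D3(BJ)/def2-SVP, the saddle point's and those of the minima on both sides, the barrier in electronic energy above the separated molecules in the gas phase comes to 18.8 kcal/mol at B3LYP-D3(BJ)/def2-SVP, 27.9 kcal/mol at B3LYP/def2-SVP, 21.4 kcal/mol at M06-2X/6-311+G(d,p), 15.8 kcal/mol at PBE0-D3(BJ)/def2-SVP, 23.0 kcal/mol at ωB97M-V/def2-TZVP and 26.4 kcal/mol at ωB97X-D/def2-TZVP.

Now the two ends of the path, the separate molecules on each side. What do you get for the right side against the left? The step comes out with a -102.6 kcal/mol reaction energy in electronic energy between the separate, relaxed molecules of the two sides at B3LYP-D3(BJ)/def2-SVP in the gas phase. Beside it stands a -99.4 kcal/mol reaction energy in electronic energy between the separate, relaxed molecules of the two sides at B3LYP/def2-SVP//B3LYP-D3(BJ)/def2-SVP in the gas phase. Then come a -104.6 kcal/mol reaction energy in electronic energy between the separate, relaxed molecules of the two sides at M06-2X/6-311+G(d,p)//B3LYP-D3(BJ)/def2-SVP in the gas phase and a -104.2 kcal/mol reaction energy in electronic energy between the separate, relaxed molecules of the two sides at PBE0-D3(BJ)/def2-SVP//B3LYP-D3(BJ)/def2-SVP in the gas phase. The remaining two are a -104.7 kcal/mol reaction energy in electronic energy between the separate, relaxed molecules of the two sides at ωB97M-V/def2-TZVP//B3LYP-D3(BJ)/def2-SVP in the gas phase and a -103.8 kcal/mol reaction energy in electronic energy between the separate, relaxed molecules of the two sides at ωB97X-D/def2-TZVP//B3LYP-D3(BJ)/def2-SVP in the gas phase.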